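The forecaster was shown no number of the calculation. It could see the structures and the bonds that change, and anyone can check those structures here: `C=CC[N:2]=[N+:3]=[N-:8].CC(=O)[C:4](C)=[CH2:1]>>C=CC[N:2]1[N:3]=[N:8][CH2:1][C@:4]1(C)C(C)=O`. The step drawn here, read from left to right, is a 1,3-dipolar cycloaddition of an azide to an alkene. Partner A is `C=CC[N:2]=[N+:3]=[N-:8]`, which bears N2, N3 and N8, and partner B is `[CH2:1]=[C:4](C)C(C)=O`, which bears C1 and C4.

Start with what the drawing itself settles. N2 carries a chain of three carbons that ends in a double bond of its own, and N3 and N8 complete the azide. C4 bears a methyl group and an acetyl group, and C1 is the methylene end of the double bond. Two bonds form, N2-C4 and N8-C1, and they close a ring of five atoms: N2, N3, N8, C1 and C4. C4-C1 drops to a single bond and N2-N3 drops to a single bond. What does the drawing leave open? It leaves open how close the reacting atoms stand at the saddle point, how high that saddle point lies, and which end of the path it sits nearer to. Those are the things that have to be known.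

The forecaster reasoned that the acetyl group on C4 made the double bond electron-poor. It reasoned that the largest acceptor coefficient sat on C1, and it mistook N8 for the best donor position, which in an azide is the substituted nitrogen, here N2. It expected N8-C1 to be the shorter contact at the transition state. The forecaster argued that the methyl and acetyl groups on C4 and the chain on N2 would push the N2-C4 contact apart. It expected N2-C4 to stand noticeably longer than N8-C1. It expected the s-trans arrangement to keep the acetyl group conjugated with the double bond. It thought this would leave the activation of C1 intact, and it expected the methyl group on C4 to add somewhat to the barrier. The forecaster reasoned that two new sigma bonds in place of two pi bonds would make the step strongly exothermic. It concluded that the transition state should sit early on the path, with the forming bonds still long.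

Now each of those questions in turn. What kind of path connects the two sides? The path has a single stage.

How close do the reacting atoms stand at the saddle point? The optimised structure has an N2-C4 distance of 2.16 Å at the transition state. The forecast of 2.40 Å for N2-C4 came out 0.24 Å too long. The other end of the forming ring needs the same check, and there the structure has an N8-C1 distance of 2.06 Å. The forecast of 2.12 Å for N8-C1 came out 0.06 Å too long, which counts as a hit. A length needs a yardstick: what do these bonds measure once made? The closed ring has an N2-C4 distance of 1.48 Å at the product end of the path and an N8-C1 distance of 1.48 Å.

A distance is one measure, and bonding needs another. Charges are IAO charges and bond orders are Wiberg bond orders in the IAO basis, at B3LYP-D3(BJ)/def2-SVP. The two new contacts carry a bond order of 0.28 for N2-C4 at the transition state and a bond order of 0.42 for N8-C1. The old framework of the two partners carries a bond order of 1.46 for C4-C1, a bond order of 1.45 for N2-N3 and a bond order of 2.02 for N3-N8. How far has each new bond come on its way to the ring? N2-C4 has made 30% of its change in bond order, and N8-C1 has made 42% of its change in bond order. On average the two forming bonds stand at 36% of their change in bond order, with a synchronicity of 0.83 at the transition state. The blind forecast that the transition state would be early holds: the saddle point is early.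

Next comes the price of reaching this geometry, and for that the energies need a convention. Here the level is ωB97M-V/def2-TZVP//B3LYP-D3(BJ)/def2-SVP in the gas phase, energies are told in electronic energy and a barrier is measured from the separated molecules, save where something else is named. What does each partner pay, and what comes back from their contact? For the split into distortion and interaction, the 23.9 kcal/mol of electronic energy to distort partner A, the 7.1 kcal/mol of electronic energy to distort partner B and the electronic interaction energy of -20.3 kcal/mol between them add up to the barrier of 10.7 kcal/mol in electronic energy above the separated molecules at B3LYP-D3(BJ)/def2-SVP in the gas phase.

How much charge has crossed between the partners at the saddle point? Partner A has taken up 0.03 e of charge at the transition state, and partner B has given up 0.03 e of charge at the transition state. And the frontier orbitals, which pair stands nearer in energy? The gap from the HOMO of partner B to the LUMO of partner A at B3LYP-D3(BJ)/def2-SVP, 6.1 eV, is larger than the gap from the HOMO of partner A to the LUMO of partner B at B3LYP-D3(BJ)/def2-SVP, 5.5 eV.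

What separates the two ends of the path? The step as drawn comes with a -28.4 kcal/mol reaction energy between the separate, relaxed molecules of the two sides, in electronic energy at ωB97M-V/def2-TZVP//B3LYP-D3(BJ)/def2-SVP in the gas phase.

Does the surrounding medium move the barrier? The barrier, counted from the separated molecules, rises by 1.4 kcal/mol on the way from the gas phase into a conductor-like polarizable continuum model of acetonitrile, at B3LYP-D3(BJ)/def2-SVP, in electronic energy. With the other continuum model, the barrier, counted from the separated molecules, moves by 0.2 kcal/mol on the way from the gas phase into the SMD (solvation model based on density) continuum model of acetonitrile, at B3LYP-D3(BJ)/def2-SVP, in electronic energy: the two values count as about the same.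

A sceptic keeps one question for the end: how high is the barrier, and how much does the answer move with the method? With the saddle point and the minima on both sides kept as optimised at B3LYP-D3(BJ)/def2-SVP, the barrier in electronic energy above the separated molecules in the gas phase comes to 10.7 kcal/mol at B3LYP-D3(BJ)/def2-SVP, 16.1 kcal/mol at B3LYP-D3(BJ)/def2-TZVP, 20.7 kcal/mol at M06-2X/def2-TZVP, 10.3 kcal/mol at PBE0-D3(BJ)/def2-SVP and 18.2 kcal/mol at ωB97M-V/def2-TZVP. The blind forecast of 22.0 kcal/mol for the barrier in electronic energy above the separated molecules at ωB97M-V/def2-TZVP//B3LYP-D3(BJ)/def2-SVP in the gas phase came out 3.8 kcal/mol too high.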